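`C[C@H:3]1CC[O:5][C@H:6]1C`

Let us write up the bonds that have to change before anything else. C3-C6 breaks, and with it the ring opens. C6-H6 breaks as well, and C3-H6 forms, so the hydrogen H6 leaves C6 and ends on C3. The whole step on the board is `C[C@H:3]1CC[O:5][C@H:6]1C>>C[CH2:3]CC[O+:5]=[C-:6]C`.

We start from `C[C@@H:6]1[O:5]CC[C@@H:3]1C`, a saturated ring of five atoms with one oxygen, O5, in it. C6 sits next to O5 and carries a methyl group and H6. C3 is the ring neighbour of C6 and carries the other methyl group. In the product `C[C-:6]=[O+:5]CC[CH2:3]C` there is a chain where the ring was. C3 has become a plain methylene carbon of that chain. C6 keeps only its methyl group and O5, and it is drawn with a formal negative charge beside a formal positive charge on O5. The bond O5-C6 rises to a double bond in the drawing.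

Now look at which atoms are at work at the saddle point: C3, C6 and H6. These reacting atoms form a ring of three atoms there, with H6 passing between two carbons whose own bond is being given up.

So what is open? How high is the climb to that saddle point? How does the energy of the open chain stand against that of the ring? And how does the barrier move when we change the level and keep the structures?

Before any energy goes on the board we fix our convention: the level is B3LYP-D3(BJ)/def2-SVP in the gas phase and the energies are given in electronic energy, unless something else is named; a barrier is counted from the minimum at the reactant end of the path. The calculation gives a barrier of 85.4 kcal/mol in electronic energy above the minimum at the reactant end of the path at B3LYP-D3(BJ)/def2-SVP in the gas phase. For the other end of the path it gives a reaction energy of 64.7 kcal/mol in electronic energy between the minima at the two ends of the path at B3LYP-D3(BJ)/def2-SVP in the gas phase.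

We now take the levels one functional at a time, beginning with the same functional stripped of its correction. There we find a barrier of 85.7 kcal/mol in electronic energy above the minimum at the reactant end of the path at B3LYP/def2-SVP//B3LYP-D3(BJ)/def2-SVP in the gas phase, along with a reaction energy of 63.0 kcal/mol in electronic energy between the minima at the two ends of the path at B3LYP/def2-SVP//B3LYP-D3(BJ)/def2-SVP in the gas phase. As for the correction itself, at B3LYP-D3(BJ)/def2-SVP, in electronic energy, the D3(BJ) dispersion term moves the barrier, counted from the minimum at the reactant end of the path, by 0.3 kcal/mol, which counts as about the same.

Next functional, next basis set. The calculation gives a barrier of 88.7 kcal/mol in electronic energy above the minimum at the reactant end of the path at M06-2X/def2-TZVP//B3LYP-D3(BJ)/def2-SVP in the gas phase. Against our starting value, going from B3LYP-D3(BJ)/def2-SVP to M06-2X/def2-TZVP//B3LYP-D3(BJ)/def2-SVP, in electronic energy in the gas phase, raises the barrier, counted from the minimum at the reactant end of the path, by 3.3 kcal/mol. For the open chain the same level gives a reaction energy of 65.1 kcal/mol in electronic energy between the minima at the two ends of the path at M06-2X/def2-TZVP//B3LYP-D3(BJ)/def2-SVP in the gas phase.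

The remaining functional goes on the board beside it. Here the calculation gives a barrier of 88.7 kcal/mol in electronic energy above the minimum at the reactant end of the path at ωB97M-V/def2-TZVP//B3LYP-D3(BJ)/def2-SVP in the gas phase, and for the open chain a reaction energy of 64.3 kcal/mol in electronic energy between the minima at the two ends of the path at ωB97M-V/def2-TZVP//B3LYP-D3(BJ)/def2-SVP in the gas phase. Set against the value we began with, going from B3LYP-D3(BJ)/def2-SVP to ωB97M-V/def2-TZVP//B3LYP-D3(BJ)/def2-SVP, in electronic energy in the gas phase, raises the barrier, counted from the minimum at the reactant end of the path, by 3.3 kcal/mol.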